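`F[C:1]F.COC[C:2](C)=[CH2:5]>>COC[C@@:2]1(C)[C:1](F)(F)[CH2:5]1`

`F[C:1]F.C[C:2](C(F)(F)F)=[CH2:5]>>C[C@@:2]1(C(F)(F)F)[C:1](F)(F)[CH2:5]1`

Taken from left to right as drawn, each of the two reactions is an addition of a singlet carbene to an alkene (cyclopropanation).

In both the methoxymethyl member and the trifluoromethyl member, the left-hand side holds the same carbene, a carbon C1 bearing two fluorine atoms, beside an alkene in which C2 carries a methyl group and is double-bonded to the methylene carbon C5. The right-hand side of each reaction is one molecule, a cyclopropane with a three-membered ring. Its ring atoms are C1, C2 and C5. Two bonds form in each member: C1-C5 and C1-C2 are new on the right-hand side. C5-C2 drops to a single bond, and no bond between these atoms is gone. The one group that is changed stands on C2. In the methoxymethyl member it is a methylene carbon bonded to C2 and carrying a methoxy oxygen, which lies two bonds from C2. In the trifluoromethyl member it is a carbon bonded to C2 and carrying three fluorine atoms. On the left-hand side the group is attached to an alkene carbon, and on the right-hand side to a ring carbon. In each member it therefore sits directly on an atom whose bonds change.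

At neither level is a structure relaxed again: reactants and products stand as optimised at B3LYP-D3(BJ)/def2-SVP; a reaction energy is, for both members, the difference between the separate, relaxed molecules of the two sides, left-hand side subtracted from right-hand side; neither the kind of energy nor the medium changes: each number is an electronic reaction energy in the gas phase; lower means further towards the negative; at 1.0 kcal/mol or less apart, two reaction energies are too close to call. The methoxymethyl member has a reaction energy of -55.8 kcal/mol at B3LYP-D3(BJ)/def2-SVP, the trifluoromethyl member one of -54.9 kcal/mol, 0.9 kcal/mol from each other: no lower member is named. Taken at ωB97M-V/def2-TZVP, the reaction energy is -50.5 kcal/mol in the methoxymethyl member's case and -48.8 kcal/mol in the trifluoromethyl member's; the difference comes to 1.7 kcal/mol, and the lower value belongs to the methoxymethyl member. The trifluoromethyl member's reaction energy less the methoxymethyl member's equals the energy of an exchange on paper, in which the trifluoromethyl member's reaction runs forwards and the methoxymethyl member's backwards. The step from B3LYP-D3(BJ)/def2-SVP to ωB97M-V/def2-TZVP changes the reaction energy of the methoxymethyl member by +5.3 kcal/mol and that of the trifluoromethyl member by +6.1 kcal/mol; the difference between the two changes by 0.8 kcal/mol, from +0.9 kcal/mol to +1.7 kcal/mol. Within the class (108 counted pairs from 79 reactions), 0.4 kcal/mol is the median size of a difference's change, 5.1 kcal/mol that of a reaction energy's shift; in eight pairs out of ten the change is 0.7 kcal/mol or less; a lower member can be named at B3LYP-D3(BJ)/def2-SVP in 67 pairs: at ωB97M-V/def2-TZVP the same member is lower in 56, the other in none, and the call is too close in 11; this pair was itself counted for the class. For a pair of the class that was not counted, no correction is applied: the difference at B3LYP-D3(BJ)/def2-SVP is taken over at ωB97M-V/def2-TZVP, and eight times out of ten that misses by 0.7 kcal/mol or less; the lower member stays the lower in 56 of 67 pairs that can be ranked; for a single reaction energy the median shift is 5.1 kcal/mol: at least twice a difference's 0.4 kcal/mol; whether either level is right in itself, these counts do not say. Held against that rule, this pair's difference changes by 0.8 kcal/mol, outside the rule's 0.7 kcal/mol; at B3LYP-D3(BJ)/def2-SVP no lower member can be named, while at ωB97M-V/def2-TZVP the methoxymethyl member lies lower.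

How often such an estimate holds was counted on some computed cases of the class; for further cases it may hold less often.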